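`o1[cH:1][cH:5][cH:9][cH:4]1.O=C1C=CC(=O)[CH:6]=[C:7]1Br`
`o1[cH:1][cH:5][cH:9][cH:4]1.O=C1C=C(Br)C(=O)[CH:10]=[CH:3]1`

Two carbons of the furan `[cH:9]1[cH:5][cH:1]o[cH:4]1`, C1 and C4, stand next to the ring oxygen and carry one hydrogen each, with C5 and C9 between them. The partner `O=C1C=CC(=O)C(Br)=C1` has two carbonyl groups, one bromine and two carbon-carbon double bonds. On one of these double bonds, C6 carries a hydrogen and C7 carries the bromine. On the other, C3 and C10 carry one hydrogen each. Each of these four carbons stands next to a carbonyl carbon.

The fork lies in the choice of double bond and in the arrangement of the two partners. Paths 1 and 2 use the double bond with two hydrogens: C1-C3 and C4-C10 form, and C3-C10 drops to a single bond. Path 1 is endo and gives `O=C1C=C(Br)C(=O)[C@H:10]2[C@@H:3]1[C@H:1]1[CH:5]=[CH:9][C@@H:4]2O1`; path 2 is exo and gives `O=C1C=C(Br)C(=O)[C@H:10]2[C@@H:3]1[C@@H:1]1[CH:5]=[CH:9][C@H:4]2O1`. Paths 3 and 4 use the double bond with the bromine: C1-C7 and C4-C6 form, and C7-C6 drops to a single bond. Path 3 is endo and gives `O=C1C=CC(=O)[C@:7]2(Br)[C@H:6]1[C@@H:4]1[CH:9]=[CH:5][C@H:1]2O1`; path 4 is exo and gives `O=C1C=CC(=O)[C@:7]2(Br)[C@H:1]3[CH:5]=[CH:9][C@H:4](O3)[C@H:6]12`. On all four paths C1-C5 and C9-C4 drop to single bonds, and C5-C9 rises to a double bond.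

From these structures one would expect the choice of double bond to matter most for the barrier. The forecaster reasoned that the two flanking carbonyl groups would pull electron density strongly out of the double bond with two hydrogens. The forecaster thought that bromine would be a large atom on a carbon that must accept a new bond, and it argued that forming a quaternary carbon would raise the barriers of paths 3 and 4 above those of paths 1 and 2. The forecaster expected that the endo arrangement would have the lower barrier within each pair. It reasoned that the exo arrangement of path 4 would push the bromine into the furan framework, and it judged that path 4 would have the highest barrier of all.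

Barriers are counted from the separated molecules; unless something else is named they are given in electronic energy, in the gas phase, at ωB97M-V/def2-TZVP//B3LYP-D3(BJ)/def2-SVP. Now the four barriers. The blind forecast that the barriers would rise in the order path 1, path 2, path 3 and path 4 holds as far as the calculation tells them apart: in rising order of the barrier in electronic energy above the separated molecules at ωB97M-V/def2-TZVP//B3LYP-D3(BJ)/def2-SVP in the gas phase: path 1, 13.2 kcal/mol; path 2, 14.6 kcal/mol; path 3, 16.1 kcal/mol, and path 4, 16.9 kcal/mol, about the same.

Next come the transition states, where the reacting atoms form a ring of six atoms on each path. In the optimised structures at the double bond with two hydrogens, C1-C3 at the transition state of path 1, 2.01 Å, is shorter than C4-C10, 2.10 Å, and C1-C3 at the transition state of path 2, 2.03 Å, is shorter than C4-C10, 2.11 Å. At the double bond with the bromine, C4-C6 at the transition state of path 3, 1.93 Å, is shorter than C1-C7, 2.21 Å, and C4-C6 at the transition state of path 4, 1.89 Å, is shorter than C1-C7, 2.32 Å.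

Bond orders tell how far the two new bonds have come, and the bond orders are of Wiberg's kind, in the IAO basis, at B3LYP-D3(BJ)/def2-SVP. On average the two forming bonds stand at 50% of their change in bond order at the transition state of path 1, and on average the two forming bonds stand at 50% of their change in bond order at the transition state of path 2. For the other double bond, on average the two forming bonds stand at 49% of their change in bond order at the transition state of path 3, and on average the two forming bonds stand at 48% of their change in bond order at the transition state of path 4. The transition state is central in all four paths. The four saddle points line up in rising order of the synchronicity at the transition state: path 4, 0.72; path 3, 0.81; path 1, 0.94, and path 2, 0.95, about the same. Bond by bond, C1-C3 and C4-C10 are about equally far along at the transition state of path 2, and at the transition state of path 4, C1-C7 is less advanced than C4-C6.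

The reactions themselves run in rising order of the reaction energy in electronic energy between the separate, relaxed molecules of the two sides at ωB97M-V/def2-TZVP//B3LYP-D3(BJ)/def2-SVP in the gas phase: path 1, -12.1 kcal/mol, and path 2, -11.9 kcal/mol, and path 3, -11.6 kcal/mol, and path 4, -11.6 kcal/mol, about the same. Energies from the geometry optimisation stand beside the barriers: a barrier on path 1 of 11.4 kcal/mol in electronic energy above the separated molecules at B3LYP-D3(BJ)/def2-SVP in the gas phase, and a barrier on path 2 of 12.5 kcal/mol in electronic energy above the separated molecules at B3LYP-D3(BJ)/def2-SVP in the gas phase. For the double bond with the bromine they come to a barrier on path 3 of 14.4 kcal/mol in electronic energy above the separated molecules at B3LYP-D3(BJ)/def2-SVP in the gas phase, and a barrier on path 4 of 14.0 kcal/mol in electronic energy above the separated molecules at B3LYP-D3(BJ)/def2-SVP in the gas phase. The series as a whole has a range of 3.7 kcal/mol between the lowest and the highest value of the barrier in electronic energy above the separated molecules at ωB97M-V/def2-TZVP//B3LYP-D3(BJ)/def2-SVP in the gas phase in the series. In the calculation, path 1 is favoured over path 2, of the paths computed, and the barrier in electronic energy above the separated molecules at ωB97M-V/def2-TZVP//B3LYP-D3(BJ)/def2-SVP in the gas phase of path 1 lies 1.4 kcal/mol below that of path 2.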